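What can be read off the drawing? In `[CH:4]#[N+:3][CH2-:9].COC[C:2]#[CH:7]>>COC[C:2]1=[CH:7][CH2:9][N:3]=[CH:4]1` the methoxymethyl group sits on C2, which gains a bond, and C7 next to it bears a hydrogen. The second alkyne, `[CH:7]#[C:2]c1cccnc1`, puts a 3-pyridyl ring on that same C2 and alters nothing else. The partner `[CH:4]#[N+:3][CH2-:9]` is common to both reactions. Both members form C4-C2 and C9-C7. Each product has a five-membered ring.

What should a change of group do here? The forecaster reasoned that the barrier would drop as the alkyne became electron-poor and as conjugation lowered its empty orbital. It reasoned that the 3-pyridyl ring would lower that orbital through conjugation and that its ring nitrogen would pull electron density out of the alkyne. The methoxymethyl group was thought to offer no conjugation and a weak inductive pull. The forecaster expected the 3-pyridyl member to have the lower barrier and guessed a definite size for the gap.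

The level is ωB97M-V/def2-TZVP//B3LYP-D3(BJ)/def2-SVP in the gas phase, the energies are given in electronic energy and a barrier is counted from the separated molecules, unless something else is named. On the direction of the difference, the blind forecast that the 3-pyridyl member would have the lower barrier does not hold: the barrier in electronic energy above the separated molecules at ωB97M-V/def2-TZVP//B3LYP-D3(BJ)/def2-SVP in the gas phase for the methoxymethyl member, 6.9 kcal/mol, is lower than that for the 3-pyridyl member, 9.0 kcal/mol. The blind forecast of 3.0 kcal/mol for the gap by which the 3-pyridyl member would lie below the other, both barriers taken in electronic energy above the separated molecules at ωB97M-V/def2-TZVP//B3LYP-D3(BJ)/def2-SVP in the gas phase, came out 5.1 kcal/mol too large. For the swap of groups on C2 itself, the barrier in electronic energy above the separated molecules at ωB97M-V/def2-TZVP//B3LYP-D3(BJ)/def2-SVP in the gas phase of the 3-pyridyl member lies 2.1 kcal/mol above that of the methoxymethyl member.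

What has to be known about each transition state? By bond order is meant the Wiberg bond order in the IAO basis, by charge the IAO charge, at B3LYP-D3(BJ)/def2-SVP. Where on the path does each saddle point stand? The transition state is early in both members. C4-C2 is the new bond at the changed atom, and C9-C7 is the new bond at its neighbour C7. How far have these two come, and what charge sits on their carbons? The two members are about the same in the mean share of their change in bond order that the two forming bonds have made, the charge on C9 and the charge on C2, all at the transition state. How evenly do the two bonds change? The synchronicity at the transition state of the methoxymethyl member, 0.92, is larger than that at the transition state of the 3-pyridyl member, 0.82.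

Two charges remain to be looked at. The charge on C7 at the transition state of the 3-pyridyl member, -0.24 e, is more positive than that at the transition state of the methoxymethyl member, -0.27 e. At C4 the two members show C4 with a charge of -0.14 e at the transition state of the methoxymethyl member and C4 with a charge of -0.12 e at the transition state of the 3-pyridyl member.

Where does the step end? The reaction energy in electronic energy between the separate, relaxed molecules of the two sides at ωB97M-V/def2-TZVP//B3LYP-D3(BJ)/def2-SVP in the gas phase for the 3-pyridyl member, -94.9 kcal/mol, is higher than that for the methoxymethyl member, -96.3 kcal/mol.

One check remains on the method behind the energies. The barrier in electronic energy above the separated molecules at B3LYP-D3(BJ)/def2-SVP in the gas phase for the 3-pyridyl member, 6.5 kcal/mol, is higher than that for the methoxymethyl member, 4.7 kcal/mol.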